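A forecaster working from the structures alone could see which atoms are joined, which groups sit on the ketone and which bonds must change, and could see no energy, no length and no charge. The step as drawn is `[BH3-:5][NH3+:9].Fc1ccccc1[C:7](C1CC1)=[O:8]>>[BH2:5][NH2:9].Fc1ccccc1[C@H:7](C1CC1)[OH:8]`. As drawn, from left to right, this step is a transfer of two hydrogens from an amine borane to a carbonyl group. Partner A is `[BH3-:5][NH3+:9]`, which bears N9, H5, B5 and H9, and partner B is `[O:8]=[C:7](c1ccccc1F)C1CC1`, which bears C7 and O8. In partner A, boron carries H5 and nitrogen carries H9. In partner B, C7 bears the cyclopropyl ring and a benzene ring with fluorine in the ortho position, and O8 is doubly bonded to C7. Two bonds form, H9-O8 and H5-C7, and two break, H9-N9 and B5-H5. C7-O8 drops to a single bond. Both H5 and H9 leave partner A and end on partner B, which leaves `BN` and `O[C@H](c1ccccc1F)C1CC1` on the product side.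

The forecaster pictured one concerted event in which H5 would move to C7 while H9 would move to O8. The forecaster reasoned that the ortho-fluorophenyl group would make C7 more electrophilic. That group should lower the barrier for hydride delivery. The cyclopropyl group was thought to raise the barrier only slightly. The forecaster expected a barrier somewhat below that of a purely aliphatic ketone. For the geometry, the forecaster reasoned that B5-H5 would stretch clearly, since that bond should be the weaker and more polarizable one. H9-N9 should lengthen only moderately, since the proton should move late, once the oxygen had become more basic. The forecaster pictured the hydride half advanced and the proton half lagging. The forecaster judged such a transition state to be central.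

The height of the climb comes next. Unless something else is named, an energy here is an electronic energy at ωB97M-V/def2-TZVP on geometries from B3LYP-D3(BJ)/def2-SVP in the gas phase, and a barrier is counted from the complex of the two partners. The overall step comes with a reaction energy in electronic energy between the minima at the two ends of the path at ωB97M-V/def2-TZVP//B3LYP-D3(BJ)/def2-SVP in the gas phase that comes to -13.3 kcal/mol. For the climb itself the calculation gives a barrier in electronic energy above the complex of the two partners at ωB97M-V/def2-TZVP//B3LYP-D3(BJ)/def2-SVP in the gas phase that comes to 17.0 kcal/mol. The blind forecast of 24.0 kcal/mol for the barrier in electronic energy above the complex of the two partners at ωB97M-V/def2-TZVP//B3LYP-D3(BJ)/def2-SVP in the gas phase was 7.0 kcal/mol too high.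

What does it cost to bring the two partners into the shape of the saddle point? The electronic distortion energy of partner B at B3LYP-D3(BJ)/def2-SVP in the gas phase, 15.1 kcal/mol, is smaller than that of partner A, 20.9 kcal/mol. Against this distortion stands an electronic interaction energy of -34.4 kcal/mol between the two distorted partners at the transition state at B3LYP-D3(BJ)/def2-SVP in the gas phase. Between the frontier orbitals of the two partners, the gap from the HOMO of partner B to the LUMO of partner A at B3LYP-D3(BJ)/def2-SVP, 7.2 eV, is larger than the gap from the HOMO of partner A to the LUMO of partner B at B3LYP-D3(BJ)/def2-SVP, 5.6 eV.

The geometry of the saddle point can now be read bond by bond. On the nitrogen side the path runs from an H9-N9 distance of 1.03 Å at the reactant end of the path to an H9-N9 distance of 1.16 Å at the transition state. The forecast of 1.15 Å for H9-N9 was 0.01 Å too short, which counts as a hit. At boron the corresponding pair is a B5-H5 distance of 1.23 Å at the reactant end of the path and a B5-H5 distance of 1.36 Å at the transition state. The forecast of 1.35 Å for B5-H5 was 0.01 Å too short, which counts as a hit. The new bond to O8 stands at an H9-O8 distance of 1.35 Å, set against an H9-O8 distance of 0.97 Å at the product end of the path. The new bond to C7 shows an H5-C7 distance of 1.40 Å at the transition state, set against an H5-C7 distance of 1.11 Å at the product end of the path.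

Lengths alone leave open how far each change has gone, and electron counts answer that. The bond orders are of Wiberg's kind, in the IAO basis and the charges are IAO charges, at B3LYP-D3(BJ)/def2-SVP. Between the partners, partner A has given up 0.26 e of charge at the transition state, and partner B has taken up 0.26 e of charge at the transition state. At O8 the path connects a charge of -0.46 e on O8 at the reactant end of the path with a charge of -0.56 e on O8 at the transition state. At the saddle point, the bond order of H9-O8 at the transition state, 0.31, is smaller than that of H5-C7, 0.41, and the bond order of H9-N9 at the transition state, 0.59, is larger than that of B5-H5, 0.52. Beside these stand a C7-O8 bond order of 1.32 at the transition state and a B5-N9 bond order of 0.91. On the hydrogen that ends on oxygen, H9-N9 has covered 30% of the way to its product bond order, and H9-O8 has covered 31% of the way to its product bond order. On the hydrogen that ends on carbon, B5-H5 has covered 47% of the way to its product bond order, and H5-C7 has covered 44% of the way to its product bond order. Along the path the bonds change in one stage. The four forming and breaking bonds have made 38% of their change in bond order on average at the transition state. The blind forecast that the transition state would be central does not hold: the transition state is early.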